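`C=C[C:4]#[N+:3][O-:2].O=[N+]([O-])/[CH:8]=[CH:6]/C(F)(F)F>>C=C[C:4]1=[N:3][O:2][C@H:8]([N+](=O)[O-])[C@H:6]1C(F)(F)F`

`C=C[C:4]#[N+:3][O-:2].O=[N+]([O-])/[CH:8]=[CH:6]/C1CC1>>C=C[C:4]1=[N:3][O:2][C@H:8]([N+](=O)[O-])[C@H:6]1C1CC1`

Each of the two reactions drawn here, read from left to right, is a 1,3-dipolar cycloaddition of a nitrile oxide to an alkene.

The single change between the two structures lies in the alkene: the group on C6 is a trifluoromethyl group in the trifluoromethyl member and a cyclopropyl group in the cyclopropyl member. Every other atom of the two drawings is shared. In both members, one molecule is a nitrile oxide whose chain C4, N3, O2 bears a formal positive charge on N3 and a formal negative charge on O2, with a vinyl group on C4. The other molecule is a nitroalkene, with the nitro group on C8 and a double bond C6-C8. Two bonds form, C4-C6 and O2-C8, and the drawing shows no bond breaking. C6-C8 drops to a single bond. C4-N3, a triple bond in the nitrile oxide, is a double bond in the product. The varied group sits directly on a reacting atom, C6, which takes up the new bond to C4; it stands next to C8, the carbon that takes up O2. Each product is a five-membered ring of C4, N3, O2, C8 and C6, with the vinyl group on C4, the nitro group on C8 and the varied group on C6; C6 and C8 are stereocentres, each drawn with a defined configuration.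

For either member a barrier is the height above the separated molecules; a gap is called only where it is larger than 1.0 kcal/mol; all barriers here are electronic energies from one level, B3LYP-D3(BJ)/def2-SVP; the geometries come from the gas phase for both media. The trifluoromethyl member's barrier stands at 4.6 kcal/mol and the cyclopropyl member's at 11.2 kcal/mol in the gas phase: the trifluoromethyl member has the lower barrier, by 6.6 kcal/mol. In a conductor-like polarizable continuum model of toluene, the trifluoromethyl member has a barrier of 5.5 kcal/mol and the cyclopropyl member one of 12.0 kcal/mol: the two lie 6.5 kcal/mol apart, and the trifluoromethyl member has the lower barrier. With the change of medium the trifluoromethyl member's barrier moves by +0.9 kcal/mol and the cyclopropyl member's by +0.8 kcal/mol: the gap (the cyclopropyl member's barrier less the trifluoromethyl member's) goes from +6.6 kcal/mol to +6.5 kcal/mol and so moves by 0.1 kcal/mol. Among 781 counted pairs that 884 reactions of the class form, a barrier's move has a median size of 0.9 kcal/mol, a gap's move one of 0.2 kcal/mol, and eight of ten gaps move by no more than 0.4 kcal/mol; counted over the 445 pairs whose gap is called in the gas phase: the same order in the conductor-like model of toluene in 420, the other order in none, too close to call in 25; this pair is among those counted. When a further pair of the class is taken up, the gap in the conductor-like model of toluene is estimated as the gap in the gas phase, plus or minus 0.4 kcal/mol in eight cases of ten; a barrier by itself moves by 0.9 kcal/mol in the median, at least twice as far as a gap (0.2 kcal/mol); these numbers leave aside how near the continuum model comes to the truth. This pair's gap moves by 0.1 kcal/mol, within the allowance of 0.4 kcal/mol; the order of the two holds, with the trifluoromethyl member the lower in the gas phase as in the conductor-like model of toluene.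

How often such an estimate holds was counted on some computed cases of the class; for further cases it may hold less often.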